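Looking at `C/[N:4]=[C:8](\C(F)(F)F)[O:6][c:9]1ccc(-c2ccoc2)cc1>>C[N:4]([C:8](C(F)(F)F)=[O:6])[c:9]1ccc(-c2ccoc2)cc1`, the forecaster thought of an aryl group that would move from oxygen to nitrogen inside one molecule. The step drawn here, read from left to right, is a Chapman rearrangement.

Take the drawing from left to right. On the left, O6 links C8 to the ring carbon C9. N4 carries a methyl group and stands double-bonded to C8, and C8 also carries the trifluoromethyl group. The benzene ring has a furan ring attached opposite C9. On the right, C9 sits on N4, N4 still carries its methyl group, and O6 is the carbonyl oxygen on C8. So C9-N4 forms and C9-O6 breaks. O6-C8 rises to a double bond and C8-N4 drops to a single bond. The methyl group, the trifluoromethyl group and the furan ring stay where they are drawn, and the benzene ring stays whole on both sides of the arrow.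

The forecaster pictured the lone pair of N4 reaching for C9 while the bond from C9 to O6 stretched. It reasoned that the path would run through a tight ring of N4, C8, O6 and C9. The forecaster expected C9 to be roughly tetrahedral there, with partial bonds to both of its neighbours in that ring. It thought the benzene ring would be partly disrupted at that point. It judged the furyl group to be electron-rich, so the negative charge in the ring should find only modest support. The forecaster argued that the trifluoromethyl group would make N4 a weaker attacker than in a plain alkyl compound. It reasoned that the same group would make O6 readier to take on charge while leaving. The forecaster expected the small angle at C9 to add to the cost. The forecaster inferred the barrier from these costs. It argued that so constrained a ring would allow no strongly lopsided geometry. The two partial bonds should therefore come out of comparable length, and C9-N4 should be somewhat the longer of them. With both close to equal, the forecaster concluded that the transition state would be central.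

That leaves three things to look at in the optimised structures: the height of the climb, the two lengths around C9, and how evenly the bonds have moved.

The calculation locates a saddle point with a single imaginary frequency of 624i cm-1. In that motion, of the stretching of the two forming and breaking bonds in the imaginary mode, C9-N4 makes up 40%.

Energy is the next question. What follows is electronic energy at ωB97M-V/def2-TZVP on geometries from B3LYP-D3(BJ)/def2-SVP in the gas phase wherever nothing else is named, with each barrier counted from the reactant at its lowest located minimum. Between the two sides of the step stands a reaction energy of -21.6 kcal/mol in electronic energy between the separate, relaxed molecules of the two sides at ωB97M-V/def2-TZVP//B3LYP-D3(BJ)/def2-SVP in the gas phase. Now the height of the climb. On the geometries optimised at B3LYP-D3(BJ)/def2-SVP, the saddle point's and those of the minima on both sides, the barrier in electronic energy above the reactant at its lowest located minimum in the gas phase comes to 43.9 kcal/mol at B3LYP-D3(BJ)/def2-SVP, 43.8 kcal/mol at B3LYP/6-31G(d), 49.0 kcal/mol at M06-2X/6-31G(d), 47.9 kcal/mol at M06-2X/def2-TZVP and 43.8 kcal/mol at ωB97M-V/def2-TZVP. The blind forecast of 38.0 kcal/mol for the barrier in electronic energy above the reactant at its lowest located minimum at ωB97M-V/def2-TZVP//B3LYP-D3(BJ)/def2-SVP in the gas phase came out 5.8 kcal/mol too low.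

Next come the lengths around the ring carbon, starting on the oxygen side. The calculation has C9-O6 at 1.39 Å at the reactant end of the path and C9-O6 at 1.81 Å at the transition state. The forecast of 1.80 Å for C9-O6 came out 0.01 Å too short, which counts as a hit. Over on the nitrogen side, the optimised structure has C9-N4 at 1.93 Å. The forecast of 1.90 Å for C9-N4 came out 0.03 Å too short, which counts as a hit. At the far end of the step stands C9-N4 at 1.44 Å at the product end of the path.

How far have the bonds moved by the top of the climb? The charges are IAO charges and the bond orders are of Wiberg's kind, in the IAO basis, at B3LYP-D3(BJ)/def2-SVP. The transition state carries a bond order of 0.46 for C9-N4 at the transition state and a bond order of 0.50 for C9-O6. The two bonds at the central carbon of the chain show a bond order of 1.32 for O6-C8 and a bond order of 1.58 for C8-N4.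

The atoms in play can be read the same way. The calculation pairs O6 with a charge of -0.30 e at the reactant end of the path with O6 with a charge of -0.39 e at the transition state. For the nitrogen it pairs N4 with a charge of -0.30 e at the reactant end of the path with N4 with a charge of -0.23 e at the transition state. The ring carbon has C9 with a charge of 0.20 e at the reactant end of the path and C9 with a charge of 0.23 e at the transition state.

On progress, C9-N4 has covered 46% of the way to its product bond order, and C9-O6 has covered 48% of the way to its product bond order. On average the two forming and breaking bonds stand at 47% of their change in bond order. The optimised structure has a synchronicity of 0.98 at the transition state. On the shape of the transition state, the blind forecast that the transition state would be central holds: this is a central transition state.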